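Which bonds change in the step `OC[C@H:1]([CH2:3][CH:9]=[CH2:4])[CH:6]=[CH2:7]>>OC/[CH:1]=[CH:6]/[CH2:7][CH2:4][CH:9]=[CH2:3]`, and where does its barrier stand among steps of its class? As drawn, from left to right, this step is a Cope rearrangement. The bond to be made is C4-C7, and the bond to be broken is C3-C1. The reactant is a primary alcohol with one stereocentre, C1, which bears a hydrogen, the hydroxymethyl group, C3 and C6. C3 is the methylene carbon of an allyl arm, whose double bond runs from C9 to the terminal methylene carbon C4. C6 belongs to a vinyl arm, whose double bond runs to the terminal methylene carbon C7. The reacting atoms therefore read as a chain, C4, C9, C3, C1, C6, C7, with a double bond at each end and the C3-C1 single bond in the middle. The new bond C4-C7 joins the two ends of this chain. At the saddle point the six reacting atoms form a ring, and its shape is a chair. In the same step, C4-C9 drops to a single bond and C6-C7 drops to a single bond, and C9-C3 rises to a double bond and C1-C6 rises to a double bond. The product is an open-chain isomer of the reactant. New in it are the C4-C7 bond, which links two methylene groups, the terminal double bond C9-C3, and the double bond C1-C6, across which the hydroxymethyl group and C7 stand trans as drawn. C1 now bears one hydrogen and the hydroxymethyl group, and the stereocentre of the reactant is gone. Both barriers are electronic energies in the gas phase, counted from the reactant at its lowest located minimum, on geometries from B3LYP-D3(BJ)/def2-SVP. At B3LYP/def2-SVP this step's barrier is 35.0 kcal/mol, at B3LYP-D3(BJ)/def2-SVP 32.8 kcal/mol: a move by -2.2 kcal/mol. The 506 steps of its class computed alike show -2.6 kcal/mol in the median for that change, eight of ten between -5.0 kcal/mol and -1.6 kcal/mol: this step lies inside that span. A next step of this class computed alike: its barrier at B3LYP/def2-SVP plus the class's median, give or take 2.4 kcal/mol, is what to expect at B3LYP-D3(BJ)/def2-SVP: it held in eight of ten or more of these steps. Tried on this step: 32.4 kcal/mol expected, 32.8 kcal/mol found at B3LYP-D3(BJ)/def2-SVP: off by 0.4 kcal/mol, inside the allowance.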